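I start with the ring as drawn: `C[C:5]1=[C:9](Oc2ccccc2)[C:7](=[O:1])[C:6](=[O:4])[O:8]1`. The ring in `C[C:5]1=[C:9](Oc2ccccc2)[C:7](=[O:1])[C:6](=[O:4])[O:8]1` has five atoms. A methyl group sits on C5. A phenoxy group sits on C9, and C5 and C9 are joined by the ring double bond. C7 carries O1 as a carbonyl. C6 carries O4 as a carbonyl, and C6 stands between O8 and C7.

Now I write out the whole step: `C[C:5]1=[C:9](Oc2ccccc2)[C:7](=[O:1])[C:6](=[O:4])[O:8]1>>C[C:5]([C:9](Oc1ccccc1)=[C:7]=[O:1])=[O:8].[C-:6]#[O+:4]`.

I read the changes off the drawing. O8-C6 breaks. C6-C7 breaks. C6 leaves with O4 as carbon monoxide. O8-C5 rises to a double bond. C9-C5 drops to a single bond. C7-C9 rises to a double bond. The open chain now ends in a ketene, with the phenoxy group still on C9.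

The step drawn here, read from left to right, is a loss of carbon monoxide from a furan-2,3-dione to an alpha-oxoketene.

What should this cost? The forecaster reasoned that two sigma bonds had to stretch with only modest compensation until the carbon monoxide triple bond was complete. It argued that the methyl group would stabilise the new acetyl carbonyl. It thought that the phenoxy oxygen could donate into the ketene carbon. The forecaster expected the strong carbon monoxide bond to roughly offset the two lost sigma bonds. The electronic energy should end uphill of the reactant.

Now I need energies. Energies are given in electronic energy at ωB97M-V/def2-TZVP//B3LYP-D3(BJ)/def2-SVP in the gas phase, unless something else is named, and a barrier is counted from the reactant at its lowest located minimum.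

How high is the barrier? The calculation gives a 30.1 kcal/mol barrier in electronic energy above the reactant at its lowest located minimum at ωB97M-V/def2-TZVP//B3LYP-D3(BJ)/def2-SVP in the gas phase. The blind forecast of 30.0 kcal/mol for the barrier in electronic energy above the reactant at its lowest located minimum at ωB97M-V/def2-TZVP//B3LYP-D3(BJ)/def2-SVP in the gas phase was 0.1 kcal/mol too low, which counts as a hit.

From where do I count? The minimum at the reactant end of the path is a starting point of its own. That zero carries a 30.1 kcal/mol barrier in electronic energy above the minimum at the reactant end of the path at ωB97M-V/def2-TZVP//B3LYP-D3(BJ)/def2-SVP in the gas phase.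

Next I keep the geometries and change the level. With the saddle point and the minima on both sides kept as optimised at B3LYP-D3(BJ)/def2-SVP, the barrier in electronic energy above the reactant at its lowest located minimum in the gas phase comes to 30.6 kcal/mol at B3LYP-D3(BJ)/def2-SVP, 27.0 kcal/mol at B3LYP-D3(BJ)/def2-TZVP, 30.0 kcal/mol at M06-2X/6-311+G(d,p), 32.6 kcal/mol at M06-2X/6-31G(d) and 30.1 kcal/mol at ωB97M-V/def2-TZVP.

I take the shifts one at a time. Going from B3LYP-D3(BJ)/def2-SVP to B3LYP-D3(BJ)/def2-TZVP//B3LYP-D3(BJ)/def2-SVP, in electronic energy in the gas phase, lowers the barrier, counted from the reactant at its lowest located minimum, by 3.6 kcal/mol. Then, going from B3LYP-D3(BJ)/def2-SVP to M06-2X/6-31G(d)//B3LYP-D3(BJ)/def2-SVP, in electronic energy in the gas phase, raises the barrier, counted from the reactant at its lowest located minimum, by 2.0 kcal/mol. Then, going from B3LYP-D3(BJ)/def2-SVP to M06-2X/6-311+G(d,p)//B3LYP-D3(BJ)/def2-SVP, in electronic energy in the gas phase, moves the barrier, counted from the reactant at its lowest located minimum, by 0.6 kcal/mol, which counts as about the same.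

Where does the step lead? The calculation finds a reaction energy in electronic energy between the minima at the two ends of the path at ωB97M-V/def2-TZVP//B3LYP-D3(BJ)/def2-SVP in the gas phase that comes to 16.7 kcal/mol. I note a reaction energy in electronic energy between the minima at the two ends of the path at B3LYP-D3(BJ)/def2-SVP in the gas phase that comes to 22.6 kcal/mol. I also have a reaction energy in electronic energy between the separate, relaxed molecules of the two sides at ωB97M-V/def2-TZVP//B3LYP-D3(BJ)/def2-SVP in the gas phase that comes to 19.4 kcal/mol. The blind forecast of 8.0 kcal/mol for the reaction energy in electronic energy between the separate, relaxed molecules of the two sides at ωB97M-V/def2-TZVP//B3LYP-D3(BJ)/def2-SVP in the gas phase was 11.4 kcal/mol too low.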